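Question: how high is the barrier on the chair path and on the boat path of the rearrangement `CO[Si](OC)(OC)/[CH:8]=[CH:4]\[O:5][CH2:3][CH:9]=[CH2:7]>>CO[Si](OC)(OC)[C@@H:8]([CH2:7][CH:9]=[CH2:3])[CH:4]=[O:5]`, and in what do the two transition states differ?

Start with the groups on the reacting atoms. In the reactant, `CO[Si](OC)(OC)/[CH:8]=[CH:4]\[O:5][CH2:3][CH:9]=[CH2:7]`, C8 carries one hydrogen and a silyl group with three methoxy groups on silicon. C8 is double-bonded to C4, and C4 is bonded to the ether oxygen O5. The silyl group and O5 stand on the same side of the C8-C4 double bond. O5 is joined to the methylene carbon C3, C3 to C9, and C9 is double-bonded to the terminal methylene carbon C7. The six atoms C8, C4, O5, C3, C9 and C7 therefore make an open chain, with C8 and C7 at its two ends.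

The bonds to be changed can be read off the drawing, and they are the same on both paths. C8-C7 forms and O5-C3 breaks. C4-O5 rises to a double bond, and C3-C9 rises to a double bond. C8-C4 drops to a single bond, and C9-C7 drops to a single bond. C4 ends up as an aldehyde carbon, and C8 ends up bearing the silyl group, the aldehyde carbon, a hydrogen and the new three-carbon chain. The paths go by the shape of the ring of six reacting atoms at the transition state: in one these atoms lie roughly as in the chair form of cyclohexane, in the other roughly as in its boat form. The boat path leads to `[CH2:3]=[CH:9][CH2:7][C@@H:8]([CH:4]=[O:5])[Si](OC)(OC)OC` and the chair path to `[CH2:3]=[CH:9][CH2:7][C@H:8]([CH:4]=[O:5])[Si](OC)(OC)OC`, but these two products are mirror images and the hand drawn is arbitrary: each path gives both enantiomers equally.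

The forecaster pictured the chair as staggered and the boat as eclipsed. It reasoned that the boat would bear a penalty from eclipsing and from lone-pair repulsion between O5 and the allyl part. It argued that the methoxy groups on silicon would brush against the allyl hydrogens in the boat. The forecaster expected that the chair path would have the lower barrier. The forecaster judged that the gap would be the parent's chair preference plus an increment from the silyl group.

Throughout, unless something else is named, barriers are counted from the reactant at its lowest located minimum and given in electronic energy, in the gas phase, at ωB97M-V/def2-TZVP//B3LYP-D3(BJ)/def2-SVP. On the two barriers, the blind forecast that the chair path would have the lower barrier holds: the barrier in electronic energy above the reactant at its lowest located minimum at ωB97M-V/def2-TZVP//B3LYP-D3(BJ)/def2-SVP in the gas phase on the chair path, 31.7 kcal/mol, is lower than that on the boat path, 35.9 kcal/mol. The blind forecast of 6.0 kcal/mol for the gap by which the chair path would lie below the other, both barriers taken in electronic energy above the reactant at its lowest located minimum at ωB97M-V/def2-TZVP//B3LYP-D3(BJ)/def2-SVP in the gas phase, came out 1.8 kcal/mol too large, which counts as a hit.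

The verdict on the fork follows from the calculation: the chair path is favoured over the boat path, of the paths computed, and the barrier in electronic energy above the reactant at its lowest located minimum at ωB97M-V/def2-TZVP//B3LYP-D3(BJ)/def2-SVP in the gas phase of the boat path lies 4.2 kcal/mol above that of the chair path. At the far end of the two paths stand the two products, and here the reaction energy in electronic energy between the reactant and the product, each at its lowest located minimum at ωB97M-V/def2-TZVP//B3LYP-D3(BJ)/def2-SVP in the gas phase on the chair path, -15.5 kcal/mol, and that on the boat path, -15.5 kcal/mol, are about the same.

Now the two transition states, each in turn. For what comes next, the bond orders are of Wiberg's kind, in the IAO basis, at B3LYP-D3(BJ)/def2-SVP. The chair path comes to 2.42 Å for C8-C7 and 1.96 Å for O5-C3 at the chair transition state. At the chair transition state, O5-C3 is further along than C8-C7. The boat path comes to 2.50 Å for C8-C7 and 2.03 Å for O5-C3 at the boat transition state. At the boat transition state, O5-C3 is further along than C8-C7. Along the reaction path as a whole, the transition state is central in both paths. For the progress of the two bonds, the two paths are about the same in the share of its change in bond order that C8-C7 has made and the share of its change in bond order that O5-C3 has made, all at the transition state.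

What differs between the two saddle points is their geometry. For the new bond, C8-C7 at the boat transition state, 2.50 Å, is longer than that bond at the chair transition state, 2.42 Å. For the bond that breaks, O5-C3 at the chair transition state, 1.96 Å, is shorter than that bond at the boat transition state, 2.03 Å.

The method that optimised the geometries has its own pair of barriers: the barrier in electronic energy above the reactant at its lowest located minimum at B3LYP-D3(BJ)/def2-SVP in the gas phase on the boat path, 29.0 kcal/mol, is higher than that on the chair path, 25.4 kcal/mol.

Does the C8-C7 distance at the transition state go along with the barrier here?

In this pair the lower barrier in electronic energy above the reactant at its lowest located minimum at ωB97M-V/def2-TZVP//B3LYP-D3(BJ)/def2-SVP in the gas phase goes with the shorter C8-C7 distance at the transition state.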